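Look at the drawing: `C=C[C:3]#[N+:8][O-:1].COC(=O)[C:6](OC(C)=O)=[CH2:7]>>C=C[C:3]1=[N:8][O:1][CH2:7][C@@:6]1(OC(C)=O)C(=O)OC`. The acetoxy group and the methyl ester both sit on C6, while C7 is a bare methylene end. C3 carries a vinyl group and a triple bond to N8, and N8 carries O1. As drawn, O1 has the formal negative charge and N8 the formal positive one. As drawn, from left to right, this step is a 1,3-dipolar cycloaddition of a nitrile oxide to an alkene. Partner A is `C=C[C:3]#[N+:8][O-:1]`, which bears O1, C3 and N8, and partner B is `[CH2:7]=[C:6](OC(C)=O)C(=O)OC`, which bears C6 and C7.

Two bonds form, C3-C6 and O1-C7, and a ring of five atoms closes. In the drawn product, C6-C7 drops to a single bond. C3-N8 goes from a triple bond to a double bond, and the vinyl group and both groups on C6 stay in place.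

What should the structures lead one to expect? The forecaster mistakenly reasoned that C3 would be the more nucleophilic end of partner A and would have the larger orbital lobe; in a nitrile oxide the nucleophilic end, with the larger HOMO lobe, is the oxygen. It wrongly expected the ester to make C6 electrophilic (a conjugated ester does that to the far carbon, C7), and it expected the acetoxy group to push electron density onto C7. The forecaster concluded that C3-C6 would run ahead of O1-C7 at the transition state. It also expected the conjugated vinyl group to help keep the barrier down.

Now the structure at the top of the climb. The calculation locates a saddle point with a single imaginary frequency of 422i cm-1. Its two new contacts show lengths of 2.21 Å for C3-C6 and 2.17 Å for O1-C7 at the transition state. The forecast of 2.15 Å for C3-C6 came out 0.06 Å too short, which counts as a hit. At the oxygen end, the forecast of 2.40 Å for O1-C7 came out 0.23 Å too long. For scale, the finished ring has a C3-C6 distance of 1.52 Å at the product end of the path and an O1-C7 distance of 1.45 Å.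

For progress along the path, by bond order is meant the Wiberg bond order in the IAO basis, by charge the IAO charge, at B3LYP-D3(BJ)/def2-SVP. With that measure, the saddle point has a C3-C6 bond order of 0.28 at the transition state and an O1-C7 bond order of 0.29. C3-C6 stands at 30% of its change in bond order, and O1-C7 stands at 31% of its change in bond order. The blind forecast that C3-C6 would be further along than O1-C7 at the transition state does not hold: at the transition state, O1-C7 and C3-C6 are about equally far along. Inside the partners, the same structure has a C3-N8 bond order of 2.06 at the transition state, a C6-C7 bond order of 1.53 and an N8-O1 bond order of 1.39. This is an early transition state, and the path has a single stage.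

Which partner gives electrons? Partner A has given up 0.03 e of charge at the transition state, and partner B has taken up 0.03 e of charge at the transition state. The frontier orbitals sit this way: the gap from the HOMO of partner B to the LUMO of partner A at B3LYP-D3(BJ)/def2-SVP, 5.9 eV, is larger than the gap from the HOMO of partner A to the LUMO of partner B at B3LYP-D3(BJ)/def2-SVP, 5.3 eV.

Then comes the question any chemist planning this reaction asks: how high is the climb? For the energies from here on, unless something else is named, an energy here is an electronic energy at ωB97M-V/def2-TZVP on geometries from B3LYP-D3(BJ)/def2-SVP in the gas phase, and a barrier is counted from the complex of the two partners. The step has a barrier in electronic energy above the complex of the two partners at ωB97M-V/def2-TZVP//B3LYP-D3(BJ)/def2-SVP in the gas phase that comes to 18.8 kcal/mol. The blind forecast of 14.0 kcal/mol for the barrier in electronic energy above the complex of the two partners at ωB97M-V/def2-TZVP//B3LYP-D3(BJ)/def2-SVP in the gas phase came out 4.8 kcal/mol too low.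

What does it cost to bend each partner into shape? The electronic distortion energy of partner B at B3LYP-D3(BJ)/def2-SVP in the gas phase, 6.3 kcal/mol, is smaller than that of partner A, 21.0 kcal/mol. On the other side of the ledger stands an electronic interaction energy of -19.1 kcal/mol between the two distorted partners at the transition state at B3LYP-D3(BJ)/def2-SVP in the gas phase.

Where does the step end? The ring closes with a -40.5 kcal/mol reaction energy in electronic energy between the minima at the two ends of the path at ωB97M-V/def2-TZVP//B3LYP-D3(BJ)/def2-SVP in the gas phase.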